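`C[Si](C)(C)C[C:5]1=[CH:9][C@H:8](C)[O:3]1>>C[Si](C)(C)C[C:5](/[CH:9]=[CH:8]/C)=[O:3]`

`CCOC(=O)[C:5]1=[CH:9][C@@H:8](C)[O:3]1>>CCOC(=O)[C:5](/[CH:9]=[CH:8]/C)=[O:3]`

Taken from left to right as drawn, the one reaction is a four-electron ring opening of a 2H-oxete and so is the other.

Both reactions share one core. On the left-hand side stands a four-membered ring of three carbons and one oxygen, with a methyl group on the ring's saturated carbon. Going round the ring gives O3, C5, C9, C8 and back to O3; C5 and C9 carry the ring's double bond, and the methyl group stands on C8. On the right-hand side the ring is gone, and an open chain stands in its place, with a carbon-oxygen double bond and a carbon-carbon double bond on neighbouring carbons. In both reactions O3-C8 breaks, and no pair of atoms gets a bond it lacked on the left. The other changes lie in bonds already there: O3-C5 rises to a double bond, C9-C8 rises to a double bond, and C5-C9 drops to a single bond.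

The one group that is changed sits on C5, an atom whose bonds change. In the (trimethylsilyl)methyl member, C5 carries a methylene carbon, and the silicon stands on that carbon, one atom away from C5. In the ethoxycarbonyl member, C5 carries the ester's carbonyl carbon directly. On the right-hand side the group is bonded to C5 in the same way, and C5 is now the carbon of the new carbon-oxygen double bond.

Right-hand side less left-hand side, taken between the reactant and the product, each at its lowest located minimum: that is either member's reaction energy; reaction energies are ranked with their signs, the more negative being the lower, and not ranked at 1.0 kcal/mol or less apart; neither kind of energy has structures of its own: structures and harmonic frequencies are those of B3LYP-D3(BJ)/def2-SVP; the level B3LYP-D3(BJ)/def2-SVP and the gas phase are common to the four reaction energies; free energy is meant at 298.15 K, with each molecule as an ideal gas at 1 atm.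

In electronic energy, -28.2 kcal/mol is computed as the reaction energy of the (trimethylsilyl)methyl member, -26.4 kcal/mol as that of the ethoxycarbonyl member: a difference of 1.8 kcal/mol, and the (trimethylsilyl)methyl member lies lower.

For the reaction energy in free energy the calculation returns -29.3 kcal/mol for the (trimethylsilyl)methyl member and -27.9 kcal/mol for the ethoxycarbonyl member; the difference comes to 1.4 kcal/mol, and the lower value belongs to the (trimethylsilyl)methyl member.

The difference, the ethoxycarbonyl member's reaction energy less the (trimethylsilyl)methyl member's, is itself a reaction energy: that of a formal exchange, the ethoxycarbonyl member's reaction run forwards and the (trimethylsilyl)methyl member's run backwards.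

On going from electronic energy to free energy the reaction energy of the (trimethylsilyl)methyl member shifts by -1.1 kcal/mol, the one of the ethoxycarbonyl member by -1.5 kcal/mol; the difference between the two changes by 0.4 kcal/mol, from +1.8 kcal/mol to +1.4 kcal/mol.

For 368 pairs from 264 reactions of the class, one reaction energy shifts by 1.4 kcal/mol and a pair's difference by 0.4 kcal/mol (median sizes); in eight pairs out of ten the difference changes by 0.7 kcal/mol at most; 303 pairs can be ranked in electronic energy, and in free energy the ranking is unchanged in 290, reversed in none and lost, as too close, in 13; that count includes this pair.

For one more pair from the class, the difference in electronic energy is kept as the estimate in free energy, with 0.7 kcal/mol either way covering eight cases out of ten; in 290 of the 303 ranked pairs the lower member stays the same; single reaction energies are shifted at least twice as much, 1.4 kcal/mol against 0.4 kcal/mol in the median; agreement between the two settings is counted; the accuracy of the harmonic treatment is a separate matter.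

This pair's own difference changes by 0.4 kcal/mol between the two settings, within the rule's 0.7 kcal/mol; in electronic energy as in free energy, the lower reaction energy belongs to the (trimethylsilyl)methyl member.

How often such an estimate holds was counted on some computed cases of the class; for further cases it may hold less often.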